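Where between reactant and product does the saddle point of this step lie? Let us put the step on the board: `C[N+:1](C)([O-:6])[CH2:3][C:8]#[C:2]c1cccnc1>>C[N:1](C)[O:6][C:2](c1cccnc1)=[C:8]=[CH2:3]`. As drawn, from left to right, this step is a [2,3] shift of propargylamine N-oxides to O-allenyl hydroxylamines.

We begin with the left side. N1 carries two methyl groups, a formal positive charge and O6, which has the formal negative charge. N1 is also joined to the methylene carbon C3, and C3 to the alkyne carbon C8. C8 is triple-bonded to C2, and C2 bears the pyridine ring. On the right side, O6 is bonded to both N1 and C2, and C3 is the methylene end of an allene. So C2-O6 forms and C3-N1 breaks, in the same step. The drawing also takes C2-C8 from a triple to a double bond, while C8-C3 rises to a double bond.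

How long are the two reacting bonds at the saddle point? The optimised structure has C2-O6 at 2.15 Å and C3-N1 at 2.02 Å at the transition state. The two ends of the path have a C3-N1 distance of 1.54 Å at the reactant end of the path and a C2-O6 distance of 1.38 Å at the product end of the path. The charges are IAO charges and the bond orders are of Wiberg's kind, in the IAO basis, at B3LYP-D3(BJ)/def2-SVP.

Which of the two bonds has come further? At the transition state, C3-N1 is further along than C2-O6. By bond order, C3-N1 has covered 50% of the way to its product bond order at the transition state, and C2-O6 has covered 26% of the way to its product bond order. Now we can return to our opening question: the two forming and breaking bonds have made 38% of their change in bond order on average, and the saddle point is early.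

Which bond carries the motion across the saddle point? We find a single imaginary frequency of 134i cm-1, and C2-O6 makes up 83% of the stretching of the two forming and breaking bonds in the imaginary mode.

Does O6 give up electrons as it reaches for C2? The oxygen holds -0.70 e on O6 at the reactant end of the path and -0.49 e on O6 at the transition state. N1, for its part, holds 0.30 e on N1 at the reactant end of the path and 0.19 e on N1 at the transition state.

How high is the saddle point, and where does the step end? The setting, unless another is named: electronic energy, ωB97M-V/def2-TZVP//B3LYP-D3(BJ)/def2-SVP, the gas phase, with a barrier measured from the reactant at its lowest located minimum. The calculation gives a 21.8 kcal/mol barrier at ωB97M-V/def2-TZVP//B3LYP-D3(BJ)/def2-SVP in the gas phase, in electronic energy, above the reactant at its lowest located minimum. The path closes with a reaction energy of -13.4 kcal/mol at ωB97M-V/def2-TZVP//B3LYP-D3(BJ)/def2-SVP in the gas phase, in electronic energy, between the reactant and the product, each at its lowest located minimum.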